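What happens to the barrier of this cycloaddition when the methyl group on the diene is replaced by a phenylsulfonyl group?

Good question; let us take it slowly, and start with the drawing of the methyl member, `C[C:6]([CH:4]=[CH2:3])=[CH2:7].N#C[C:9]#[CH:1]>>C[C:6]1=[CH:4][CH2:3][C:9](C#N)=[CH:1][CH2:7]1`. The group that varies sits on C6, an inner carbon of the diene `[CH2:3]=[CH:4][C:6](=[CH2:7])C`. In the other member, the diene is `[CH2:3]=[CH:4][C:6](=[CH2:7])S(=O)(=O)c1ccccc1`, with the phenylsulfonyl group bonded to C6 through sulfur. C6 itself forms no new bond, but it stands next to C7, which does. The alkyne `[CH:1]#[C:9]C#N` carries its cyano group on C9 and a hydrogen on C1. Two new bonds form, C3-C9 and C7-C1, and a ring of six atoms closes. C4-C6 rises to a double bond. C3-C4 drops to a single bond, and so does C6-C7, while C1-C9 drops from a triple to a double bond.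

Now, what could one foresee from these structures alone? The forecaster reasoned that the triple bond would accept electron density from the diene. The forecaster expected the methyl group to raise the filled frontier orbital of the diene and narrow its gap to the empty orbital of the alkyne. The forecaster expected the phenylsulfonyl group to pull density out of the diene and widen that gap. The forecaster concluded that the methyl member would have the lower barrier, and it guessed a size for the difference.

What follows is electronic energy at ωB97M-V/def2-TZVP on geometries from B3LYP-D3(BJ)/def2-SVP in the gas phase, with each barrier counted from the separated molecules, wherever nothing else is named. The blind forecast that the methyl member would have the lower barrier does not hold: the barrier in electronic energy above the separated molecules at ωB97M-V/def2-TZVP//B3LYP-D3(BJ)/def2-SVP in the gas phase for the phenylsulfonyl member, 16.3 kcal/mol, is lower than that for the methyl member, 19.9 kcal/mol. On the size of the gap, the blind forecast of 4.0 kcal/mol for the gap by which the methyl member would lie below the other, both barriers taken in electronic energy above the separated molecules at ωB97M-V/def2-TZVP//B3LYP-D3(BJ)/def2-SVP in the gas phase, came out 7.6 kcal/mol too large. Set side by side, the barrier in electronic energy above the separated molecules at ωB97M-V/def2-TZVP//B3LYP-D3(BJ)/def2-SVP in the gas phase of the phenylsulfonyl member lies 3.6 kcal/mol below that of the methyl member.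

Next, look at the transition states. The varied group stands next to C7, so the bond to ask about is C7-C1, and then C3-C9 at the other terminus. In the calculation, C7-C1 at the transition state of the methyl member, 2.10 Å, is shorter than C3-C9, 2.56 Å. Turning to the phenylsulfonyl member, C7-C1 at the transition state of the phenylsulfonyl member, 2.10 Å, is shorter than C3-C9, 2.57 Å.

The bond orders are of Wiberg's kind, in the IAO basis, at B3LYP-D3(BJ)/def2-SVP. On that measure, C7-C1 is further along than C3-C9 at the transition state of the methyl member, and at the transition state of the phenylsulfonyl member, C7-C1 is further along than C3-C9. The two members are about the same in the C3-C9 distance, the C7-C1 distance, the mean share of their change in bond order that the two forming bonds have made and the synchronicity, all at the transition state. The transition state is early in both members.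

At the end of the step, the reaction energy in electronic energy between the separate, relaxed molecules of the two sides at ωB97M-V/def2-TZVP//B3LYP-D3(BJ)/def2-SVP in the gas phase for the phenylsulfonyl member, -72.1 kcal/mol, is lower than that for the methyl member, -68.9 kcal/mol. Finally, the barrier in electronic energy above the separated molecules at B3LYP-D3(BJ)/def2-SVP in the gas phase for the methyl member, 13.3 kcal/mol, is higher than that for the phenylsulfonyl member, 10.3 kcal/mol.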